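I have one drawing in front of me: `C[Se@@:9](=[O:6])[C:8](C)(C)[CH2:5]CCC#N>>C[Se:9][OH:6].C[C:8](C)=[CH:5]CCC#N`.

As drawn, from left to right, this step is a selenoxide syn elimination.

The forecaster thought of the selenium at once: a heavy, soft leaving group on a long, weak carbon-selenium bond should stretch easily. It reasoned that the basic oxygen O6 should take up the proton with ease. The forecaster expected the two methyl groups on C8 to lower the barrier by stabilizing the developing alkene character. It concluded that the tertiary carbon should push the barrier toward the lower end of its range. For the lengths, the forecaster expected C8-Se9 to stretch readily. It thought H5 should still sit closer to C5 than to O6. The forecaster judged that the transition state should be central, with a geometry neither early nor late.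

I note those commitments and go to the drawing myself. Se9 carries a methyl group and O6, and it is bonded to C8. C8 carries two methyl groups and is bonded to C5. C5 carries H5 and a chain capped by the cyano group. I list the changes. H5-O6 forms. H5-C5 and C8-Se9 break. C5-C8 rises to a double bond, and Se9-O6 drops to a single bond.

Now I open the calculation. The saddle point carries a single imaginary frequency of 787i cm-1. The path runs in one stage. At the transition state, H5, C5, C8, Se9 and O6 form a ring of five atoms. The ring has an angle H5-C5-C8-Se9 of -12° at the transition state.

I start with the carbon-hydrogen bond. The path opens with H5-C5 at 1.10 Å at the reactant end of the path and arrives at H5-C5 at 1.28 Å at the transition state. The forecast of 1.35 Å for H5-C5 was 0.07 Å too long, which counts as a hit.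

Then I take the carbon-selenium bond. Here the path opens with C8-Se9 at 2.06 Å at the reactant end of the path and arrives at C8-Se9 at 2.57 Å at the transition state. The forecast of 2.42 Å for C8-Se9 was 0.15 Å too short, which counts as a hit.

The hydrogen still needs its new partner. The optimised structure has H5-O6 at 1.34 Å, and the path closes with H5-O6 at 0.98 Å at the product end of the path.

I turn to the motion at the saddle point. Of the stretching of the three forming and breaking bonds in the imaginary mode, H5-O6 makes up 57%. Of the stretching of the three forming and breaking bonds in the imaginary mode, H5-C5 makes up 42%. Of the stretching of the three forming and breaking bonds in the imaginary mode, C8-Se9 makes up 1%.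

Lengths alone leave me short, so I want the electrons as well. By bond order is meant the Wiberg bond order in the IAO basis, by charge the IAO charge, at B3LYP-D3(BJ)/def2-SVP. At the saddle point, I read a bond order of 0.54 for H5-C5 at the transition state and a bond order of 0.35 for H5-O6. The bond order of C8-Se9 at the transition state, 0.40, is smaller than that of H5-C5, 0.54. The carbon-carbon link has a bond order of 1.27 for C5-C8 at the transition state, and the selenium-oxygen link has a bond order of 1.08 for Se9-O6.

Charge is my next check. For selenium, I set 1.04 e on Se9 at the reactant end of the path beside 0.66 e on Se9 at the transition state. For the oxygen, I set -0.88 e on O6 at the reactant end of the path beside -0.73 e on O6 at the transition state. For the migrating hydrogen, the pair is 0.14 e on H5 at the reactant end of the path and 0.22 e on H5 at the transition state.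

Now comes the question of how far each bond has come. H5-C5 stands at 44% of its change in bond order, and H5-O6 stands at 42% of its change in bond order. Along the path H5-C5 and H5-O6 change together, and at the transition state, H5-C5 and H5-O6 are about equally far along. C8-Se9 stands at 49% of its change in bond order at the transition state. On average the three forming and breaking bonds stand at 45% of their change in bond order. The three bonds have a synchronicity of 0.95 at the transition state. The blind forecast that the transition state would be central holds: the saddle point is central.

That leaves the energy, and I fix its terms now. The level is M06-2X/def2-TZVP//B3LYP-D3(BJ)/def2-SVP in the gas phase, the energies are given in electronic energy and a barrier is counted from the reactant at its lowest located minimum, unless something else is named. I begin with the two ends of the step, which show a reaction energy that comes to 0.0 kcal/mol in electronic energy between the separate, relaxed molecules of the two sides at M06-2X/def2-TZVP//B3LYP-D3(BJ)/def2-SVP in the gas phase.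

Next I check the medium. Going from the gas phase to a conductor-like polarizable continuum model of toluene at B3LYP-D3(BJ)/def2-SVP, in electronic energy, raises the barrier, counted from the reactant at its lowest located minimum, by 1.1 kcal/mol. Going from the gas phase to a conductor-like polarizable continuum model of acetonitrile at B3LYP-D3(BJ)/def2-SVP, in electronic energy, raises the barrier, counted from the reactant at its lowest located minimum, by 2.1 kcal/mol.

I finish with the climb itself, level by level. On the geometries optimised at B3LYP-D3(BJ)/def2-SVP, the saddle point's and those of the minima on both sides, the barrier in electronic energy above the reactant at its lowest located minimum in the gas phase comes to 17.2 kcal/mol at B3LYP-D3(BJ)/def2-SVP, 25.4 kcal/mol at ωB97M-V/def2-TZVP, 22.9 kcal/mol at ωB97X-D/def2-SVP, 25.4 kcal/mol at ωB97X-D/def2-TZVP and 25.1 kcal/mol at M06-2X/def2-TZVP. The blind forecast of 21.0 kcal/mol for the barrier in electronic energy above the reactant at its lowest located minimum at M06-2X/def2-TZVP//B3LYP-D3(BJ)/def2-SVP in the gas phase was 4.1 kcal/mol too low.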